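Start with what the forecaster could see, and what it could not. It had the two drawn structures, the list of bonds that change, and the questions to be answered; it had no number from any calculation. You have the same drawings in front of you now. The reactant is `c1c[cH:4][nH:1]c1`, a ring of five atoms in which N1 already carries one hydrogen and its neighbour C4 carries H4. The product is `C1=C[NH2+:1][C-:4]=C1`, where N1 bears two hydrogens and a positive formal charge and C4 bears a negative one.

What has to happen? H4 moves from C4 to the atom next door. The C4-H4 bond breaks, and the N1-H4 bond forms. N1, C4 and H4 are the reacting atoms, so the transition state holds a ring of three atoms.

How did the forecaster reason from there? The forecaster pictured H4 bridging the two ring atoms, with an angle at H4 that would be forced to be tight. It reasoned that the lone pair on N1 would be tied up in the ring and could take up H4 only at a high cost. The forecaster argued that charge separation should make the product costly, and that the cationic nitrogen would steady the carbanion only somewhat. The forecaster concluded that the barrier should exceed that of an ordinary proton transfer. It expected a late transition state, and it expected the breaking bond to be long already with the forming one close to made.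

Now to the geometry that the calculation gives. H4 starts with C4-H4 at 1.09 Å at the reactant end of the path. At the saddle point the calculation gives lengths of 1.17 Å for N1-H4 and 1.43 Å for C4-H4 at the transition state, and the mode that carries H4 across shows a single imaginary frequency of 1333i cm-1. The path finishes with N1-H4 at 1.03 Å at the product end of the path.

How far have the bonds changed at that point? A word on definitions: bond orders are Wiberg bond orders in the IAO basis and charges are IAO charges, at B3LYP-D3(BJ)/def2-SVP. The calculation finds that N1-H4 stands at 61% of its change in bond order at the transition state, and that C4-H4 stands at 66% of its change in bond order. As for H4 itself, the calculation puts 0.14 e on H4 at the reactant end of the path and then 0.28 e on H4 at the transition state.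

How high is the climb? You need the convention for that: the level is ωB97M-V/def2-TZVP//B3LYP-D3(BJ)/def2-SVP in the gas phase and the energies are given in electronic energy, unless something else is named; a barrier is counted from the minimum at the reactant end of the path. The calculation gives an 89.1 kcal/mol barrier in electronic energy above the minimum at the reactant end of the path at ωB97M-V/def2-TZVP//B3LYP-D3(BJ)/def2-SVP in the gas phase. For the whole step it gives a reaction energy of 76.6 kcal/mol in electronic energy between the minima at the two ends of the path at ωB97M-V/def2-TZVP//B3LYP-D3(BJ)/def2-SVP in the gas phase.

Now take the guesses one at a time. On the height: the blind forecast of 68.0 kcal/mol for the barrier in electronic energy above the minimum at the reactant end of the path at ωB97M-V/def2-TZVP//B3LYP-D3(BJ)/def2-SVP in the gas phase came out 21.1 kcal/mol too low. On the place of the saddle point along the path: the blind forecast that the transition state would be late holds: the transition state is late. On the bond to nitrogen: the blind forecast of 1.28 Å for N1-H4 at the transition state came out 0.11 Å too long, which counts as a hit. On the bond to carbon: the forecast of 1.38 Å for C4-H4 came out 0.05 Å too short, which counts as a hit.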